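Exam question: how does `CO[C@H:5]1[CH:3]=[CH:6][CH2:4][S:9]1(=O)=O` come apart into the diene `C=C/C=C/OC` and `O=S=O`, which bonds change on the way, and how high is the barrier?

C5 carries the methoxy group and one hydrogen, and its neighbours in the ring are S9 and C3. C4 is a bare methylene, and its neighbours are S9 and C6. S9 carries two oxo oxygens in addition to these two carbons. The double bond of the reactant lies between C3 and C6. The ring as drawn has five atoms, four carbons and one sulfur.

Comparing the two ends of the reaction, C5-S9 and C4-S9 both break, so S9 leaves with its two oxygens as sulfur dioxide. C5-C3 rises to a double bond, C6-C4 rises to a double bond, and C3-C6 drops to a single bond. The four carbons thus end up as an open chain running C5, C3, C6, C4, with the methoxy group on C5 at one end and the former methylene C4 at the other. No bond forms anywhere in this step.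

From these structures the forecaster reasoned that the pi system would simply reorganise as the two bonds to sulfur went. The step should then pass through a single transition state in one stage, with no intermediate. The two breaking bonds were not expected to be equivalent. The methoxy group should weaken the bond from its own carbon to sulfur, and it should stabilise partial positive or radical character on that carbon through donation from the oxygen lone pair. The forecaster concluded that C5-S9 would change before C4-S9 along the path. The forecaster reasoned that stretching two bonds at once should be costly, and it expected the methoxy group to relieve that cost by easing the C5-S9 stretch. The barrier should reflect this balance of cost and relief. The forecaster assumed a reaction close to thermoneutral in electronic energy, and it judged that the transition state should sit centrally with both carbon-sulfur bonds clearly stretched.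

Now the calculation, followed from the reactant end. The level is B3LYP-D3(BJ)/def2-SVP in the gas phase and the energies are given in electronic energy, unless something else is named; a barrier is counted from the minimum at the reactant end of the path. The charges are IAO charges and the bond orders are of Wiberg's kind, in the IAO basis.

Along the path, the things to look at are the lengths and bond orders of the two carbon-sulfur bonds. The midpoint of the stretch comes next. 50% into the stretch of the path in which the bonds change, the electronic energy at B3LYP-D3(BJ)/def2-SVP in the gas phase stands at 11.3 kcal/mol above the minimum at the reactant end of the path; C5-S9 is 2.43 Å long (bond order 0.29), C4-S9 is 2.06 Å long (0.52).

How high is the top of the climb? The calculation gives a barrier of 11.4 kcal/mol in electronic energy above the minimum at the reactant end of the path at B3LYP-D3(BJ)/def2-SVP in the gas phase. Beside it stands a barrier of 24.2 kcal/mol in electronic energy above the minimum at the reactant end of the path at ωB97M-V/def2-TZVP//B3LYP-D3(BJ)/def2-SVP in the gas phase. On the height, the blind forecast of 32.0 kcal/mol for the barrier in electronic energy above the minimum at the reactant end of the path at B3LYP-D3(BJ)/def2-SVP in the gas phase came out 20.6 kcal/mol too high.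

Where does the top lie on the path? The transition state comes at 52% of the stretch of the path in which the bonds change. The blind forecast that the transition state would be central holds: judged by how far the bond changes have come, the transition state is central.

Do the two carbon-sulfur bonds go together or one after the other? Each bond can be followed to its own midpoint. C5-S9 is half changed at 45% of the stretch of the path in which the bonds change, and C4-S9 is half changed at 59% of that stretch. C5-S9 is further along than C4-S9 at the transition state. As to the sequence of the two bonds, the blind forecast that C5-S9 would change before C4-S9 along the path has the numbers leaning in its favour: they put C5-S9 ahead, though not by enough on every measure for a firm call.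

The last place to look is the product end of the stretch, with the same two bonds once more. 98% into the stretch of the path in which the bonds change, the electronic energy at B3LYP-D3(BJ)/def2-SVP in the gas phase stands at 0.1 kcal/mol below the minimum at the reactant end of the path; C5-S9 is 2.90 Å long (bond order 0.04), C4-S9 is 2.80 Å long (0.08). The blind forecast that the path would run in one stage holds: the path runs in one stage.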